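Student: When people quote "the barrier" of this step, which number do they mean?

Tutor: Let us take the bonds that have to be made and broken in `N#C[CH:4]=[CH2:9].O=[N+]([O-])c1ccc([C:3](=[O:10])[O:1][OH:2])cc1>>N#C[C@H:4]1[CH2:9][O:2]1.O=[N+]([O-])c1ccc([C:3]([OH:10])=[O:1])cc1`. C9-O2, C4-O2 and H2-O10 form, while O2-H2 and O2-O1 break. C9-C4 drops to a single bond, C3-O10 drops to a single bond, and O1-C3 rises to a double bond. Atom O2 leaves its neighbours O1 and H2 and ends up bonded to both C4 and C9, and H2 ends up on O10. One product has a ring of three atoms, and the other has a carboxylic acid group on the benzene ring that still bears the nitro group. As drawn, from left to right, this step is an epoxidation of an alkene by a peracid (the Prilezhaev reaction).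

The saddle point of this step is one structure, and several numbers can be quoted for it, all correct. How high does it stand? In which kind of energy? Counted from which starting point?

The level here is ωB97M-V/def2-TZVP//B3LYP-D3(BJ)/def2-SVP in the gas phase and the kind of energy electronic energy, save where another is named; a barrier is measured from the separated molecules. On that footing the step has a barrier above the separated molecules, in electronic energy at ωB97M-V/def2-TZVP//B3LYP-D3(BJ)/def2-SVP in the gas phase that comes to 29.3 kcal/mol.

Now keep the separated molecules as the zero and move through the kinds of energy. With zero-point energy included, the step shows a barrier above the separated molecules, in electronic energy with zero-point energy at ωB97M-V/def2-TZVP//B3LYP-D3(BJ)/def2-SVP in the gas phase that comes to 29.2 kcal/mol. The enthalpy count gives a barrier above the separated molecules, in enthalpy at ωB97M-V/def2-TZVP//B3LYP-D3(BJ)/def2-SVP in the gas phase that comes to 29.1 kcal/mol.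

The free energy of activation is the Gibbs energy of the saddle point, with all its motions counted except the one along the reaction coordinate, minus that of the chosen starting point. The harmonic treatment gives a barrier above the separated molecules, in free energy (harmonic, 1 atm) at ωB97M-V/def2-TZVP//B3LYP-D3(BJ)/def2-SVP in the gas phase that comes to 40.3 kcal/mol. For the low modes, the treatment after Grimme yields a barrier above the separated molecules, in free energy (low modes after Grimme, 1 atm) at ωB97M-V/def2-TZVP//B3LYP-D3(BJ)/def2-SVP in the gas phase that comes to 41.7 kcal/mol.

The standard state is the remaining choice. With the other standard state, the harmonic treatment has a barrier above the separated molecules, in free energy (harmonic, 1 M) at ωB97M-V/def2-TZVP//B3LYP-D3(BJ)/def2-SVP in the gas phase that comes to 38.4 kcal/mol. The treatment after Grimme then has a barrier above the separated molecules, in free energy (low modes after Grimme, 1 M) at ωB97M-V/def2-TZVP//B3LYP-D3(BJ)/def2-SVP in the gas phase that comes to 39.8 kcal/mol.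

Now the starting point. The two partners also form a complex, and that minimum at the reactant end of the path offers a second zero. From there the step has a barrier above the complex of the two partners, in electronic energy at ωB97M-V/def2-TZVP//B3LYP-D3(BJ)/def2-SVP in the gas phase that comes to 34.5 kcal/mol. From the same complex, the free energy count has a barrier above the complex of the two partners, in free energy (harmonic, 1 atm) at ωB97M-V/def2-TZVP//B3LYP-D3(BJ)/def2-SVP in the gas phase that comes to 35.3 kcal/mol.

How far apart do the two zeros lie? Counted from the complex of the two partners the barrier in electronic energy at B3LYP-D3(BJ)/def2-SVP in the gas phase is 7.3 kcal/mol higher than counted from the separated molecules. One caution: in a basis of this size each partner borrows the other's basis functions once the two are close, which lowers the complex and the transition state by a few kcal/mol against the separated molecules (basis-set superposition).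

And where does the step lead? The step has a -49.9 kcal/mol reaction energy between the minima at the two ends of the path, in electronic energy at ωB97M-V/def2-TZVP//B3LYP-D3(BJ)/def2-SVP in the gas phase. The calculation also holds a -50.1 kcal/mol reaction energy between the minima at the two ends of the path, in electronic energy at B3LYP-D3(BJ)/def2-SVP in the gas phase.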